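Take two molecules, `[N-:2]=[N+:5]=[O:9]` and `CCC[C:4]1=[CH:1]CCCC1`, and keep them in front of you: both paths today start from exactly these, and what differs between the paths is the way round the two meet. Look at the three-atom molecule. It is a chain with N5 in the middle, carrying a formal plus charge, N2 at one end, carrying a formal minus charge, and O9 at the other end. Now look at the second molecule. It has a six-membered ring with one carbon-carbon double bond, between C4 and C1. C4 carries the propyl group, and C1 carries a hydrogen. The chain has two different ends and the double bond has two different carbons, so there are two ways to join them.

The propyl-bearing carbon at oxygen path is drawn `[N-:2]=[N+:5]=[O:9].CCC[C:4]1=[CH:1]CCCC1>>CCC[C@:4]12CCCC[C@H:1]1[N:2]=[N:5][O:9]2`. Here O9-C4 forms and N2-C1 forms. The propyl-bearing carbon at nitrogen path is drawn `[N-:2]=[N+:5]=[O:9].CCC[C:4]1=[CH:1]CCCC1>>CCC[C@:4]12CCCC[C@H:1]1[O:9][N:5]=[N:2]2`. Here the ends change places: O9-C1 forms and N2-C4 forms. Either way, a new five-membered ring closes onto the six-membered one, C4-C1 drops to a single bond, and O9-N5 drops to a single bond. The two products differ in one thing you can read straight off the drawings: which atom of the new ring sits on the carbon with the propyl group.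

So what do you want to know? What does each transition state look like? How high is each barrier? And what sets the two paths apart?

Follow the path that puts O9 on the propyl-bearing carbon. The reacting atoms form a ring of five atoms, and the optimised structure has lengths of 2.12 Å for O9-C4 and 2.01 Å for N2-C1 at the transition state of the propyl-bearing carbon at oxygen path. Now turn to the path that puts N2 on that carbon. Its reacting atoms form a ring of five atoms too, and the calculation finds lengths of 2.10 Å for O9-C1 and 2.00 Å for N2-C4 at the transition state of the propyl-bearing carbon at nitrogen path.

How high are the barriers, then? You need the convention for that: energies are given in electronic energy at ωB97M-V/def2-TZVP//B3LYP-D3(BJ)/def2-SVP in the gas phase and a barrier is counted from the separated molecules, unless something else is named. The barrier in electronic energy above the separated molecules at ωB97M-V/def2-TZVP//B3LYP-D3(BJ)/def2-SVP in the gas phase on the propyl-bearing carbon at nitrogen path, 29.6 kcal/mol, and that on the propyl-bearing carbon at oxygen path, 28.6 kcal/mol, are about the same. Put as a single gap, the barrier in electronic energy above the separated molecules at ωB97M-V/def2-TZVP//B3LYP-D3(BJ)/def2-SVP in the gas phase of the propyl-bearing carbon at oxygen path and that of the propyl-bearing carbon at nitrogen path lie 1.0 kcal/mol apart, which counts as about the same. What verdict can you give? The propyl-bearing carbon at oxygen path and the propyl-bearing carbon at nitrogen path lie too close to name a winner.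

Now set the two saddle points side by side, and ask how far the forming bonds have come. You need a measure for that, and here bond orders are Wiberg bond orders in the IAO basis, at B3LYP-D3(BJ)/def2-SVP. With that measure, the two paths are about the same in the mean share of their change in bond order that the two forming bonds have made and the synchronicity, all at the transition state. And where do the saddle points stand along their paths? In the calculation, the transition state is central in both paths.

What about the products at the end of each path? The reaction energy in electronic energy between the separate, relaxed molecules of the two sides at ωB97M-V/def2-TZVP//B3LYP-D3(BJ)/def2-SVP in the gas phase on the propyl-bearing carbon at nitrogen path, -13.2 kcal/mol, and that on the propyl-bearing carbon at oxygen path, -13.5 kcal/mol, are about the same. Now here is one last pair of barriers for you to set beside the ones you have already seen: the barrier in electronic energy above the separated molecules at B3LYP-D3(BJ)/def2-SVP in the gas phase on the propyl-bearing carbon at nitrogen path, 24.2 kcal/mol, and that on the propyl-bearing carbon at oxygen path, 23.2 kcal/mol, are about the same.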